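Put the four dienes side by side and look at the end that carries the group. The methoxy member is `[CH2:7]=[CH:1]/[CH:3]=[CH:8]/OC`, the methyl member `[CH2:7]=[CH:1]/[CH:3]=[CH:8]/C`, the acetoxy member `[CH2:7]=[CH:1]/[CH:3]=[CH:8]/OC(C)=O` and the acetyl member `[CH2:7]=[CH:1]/[CH:3]=[CH:8]/C(C)=O`. In every one the group stands on C8, a terminal carbon of the diene, right on a reacting atom. Its neighbour C3 carries hydrogen, and at the far end C7 is a bare methylene end. What do they react with? Always `C=C[CH:4]=[O:2]`, through its carbonyl group, C4 and O2, with a vinyl group on C4.

What happens to the bonds? Written with labels for the methoxy member, the reaction is `CO/[CH:8]=[CH:3]/[CH:1]=[CH2:7].C=C[CH:4]=[O:2]>>C=C[C@H:4]1[CH2:7][CH:1]=[CH:3][C@H:8](OC)[O:2]1`. Two bonds form: the new bond C7-C4 and the new bond C8-O2. C4-O2 drops to a single bond, C7-C1 and C3-C8 drop to single bonds, and C1-C3 rises to a double bond. At the transition state the reacting atoms form a ring of six atoms.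

What differs, then? Look at the atom bound to C8 and at what hangs from it. The methoxy and acetoxy members bind an oxygen to C8, and the methyl and acetyl members bind a carbon to C8. Cut across that and you get a second grouping: the acetoxy and acetyl groups each hold a carbonyl group, in the acetyl group directly on C8, in the acetoxy group one oxygen away from it.

What would you forecast from the structures alone? The forecaster reasoned that positive charge would build at C8. It thought that a group able to donate electron density to C8 would bring the barrier down, and that a group pulling density away would push it up. The methoxy group was expected to sit lowest as the strongest lone-pair donor of the four. The forecaster judged that the acetoxy group would come next because its lone pair would be shared with the ester carbonyl. The methyl group should follow, with weak donation and no lone pair. The forecaster thought that the acetyl group would have the highest barrier because it would pull density from C8 and from the diene as a whole.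

Now to the energies. For everything that comes, barriers are counted from the separated molecules; unless something else is named they are given in electronic energy, in the gas phase, at ωB97M-V/def2-TZVP//B3LYP-D3(BJ)/def2-SVP. The members are compared by their exo transition states, and the endo ones are left out. How high are the four climbs? The blind forecast that the barriers would rise in the order the methoxy member, the acetoxy member, the methyl member and the acetyl member holds as far as the calculation tells them apart: in rising order of the barrier in electronic energy above the separated molecules at ωB97M-V/def2-TZVP//B3LYP-D3(BJ)/def2-SVP in the gas phase: the acetoxy member, 21.9 kcal/mol, and the methoxy member, 22.1 kcal/mol, about the same; the methyl member, 25.1 kcal/mol; the acetyl member, 28.4 kcal/mol. The series spans a range of 6.5 kcal/mol between the lowest and the highest value of the barrier in electronic energy above the separated molecules at ωB97M-V/def2-TZVP//B3LYP-D3(BJ)/def2-SVP in the gas phase in the series.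

Which other quantity goes along with these barriers? Begin with the energy of the whole reaction. In rising order of the reaction energy in electronic energy between the separate, relaxed molecules of the two sides at ωB97M-V/def2-TZVP//B3LYP-D3(BJ)/def2-SVP in the gas phase: the acetoxy member, -29.9 kcal/mol; the methoxy member, -28.2 kcal/mol; the methyl member, -24.4 kcal/mol; the acetyl member, -22.3 kcal/mol. Does the reaction energy go along with the barrier here?

Among the four members, in every pair that differs in both, the lower barrier in electronic energy above the separated molecules at ωB97M-V/def2-TZVP//B3LYP-D3(BJ)/def2-SVP in the gas phase goes with the lower reaction energy between the separate, relaxed molecules of the two sides.

For the next questions you need two definitions. Here, by bond order is meant the Wiberg bond order in the IAO basis, by charge the IAO charge, at B3LYP-D3(BJ)/def2-SVP. How far have the two new bonds come at the saddle point? The transition state is central in all four members. The two forming bonds have made 41% of their change in bond order on average at the transition state of the methoxy member, and the two forming bonds have made 42% of their change in bond order on average at the transition state of the acetoxy member. Turning to the dienes with carbon on C8, the two forming bonds have made 43% of their change in bond order on average at the transition state of the methyl member, and the two forming bonds have made 45% of their change in bond order on average at the transition state of the acetyl member.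

And how evenly do the bonds change? The dienes with oxygen on C8 show a synchronicity of 0.77 at the transition state of the methoxy member and a synchronicity of 0.94 at the transition state of the acetoxy member. Those with carbon on C8 show a synchronicity of 0.91 at the transition state of the methyl member and a synchronicity of 0.87 at the transition state of the acetyl member. Which of the two new bonds has come further in the methoxy case? At the transition state of the methoxy member, C8-O2 is less advanced than C7-C4.

Next, how long is the new bond to oxygen at the saddle point? In rising order of the length of C8-O2 at the transition state: the acetoxy member, 1.95 Å; the methyl member, 1.99 Å, and the acetyl member, 2.01 Å, about the same; the methoxy member, 2.05 Å. Does the C8-O2 distance at the transition state go along with the barrier?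

Among the four members, in two of the four pairs that differ in both, the lower barrier in electronic energy above the separated molecules at ωB97M-V/def2-TZVP//B3LYP-D3(BJ)/def2-SVP in the gas phase goes with the shorter C8-O2 distance at the transition state, in the other two with the longer: the two do not go one way together; in one further pair the barrier differs though that distance does not.

Now the charges, beginning with O2, the atom that the carbonyl group brings to C8. In rising order of the charge on O2 at the transition state: the methoxy member, -0.50 e; the acetyl member, -0.46 e, and the methyl member, -0.46 e, and the acetoxy member, -0.45 e, about the same. Then take C8, the atom that carries the group. In rising order of the charge on C8 at the transition state: the acetyl member, -0.04 e; the methyl member, 0.04 e; the acetoxy member, 0.20 e, and the methoxy member, 0.21 e, about the same. Does the charge on C8 go along with the barrier?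

Among the four members, in every pair that differs in both, the lower barrier in electronic energy above the separated molecules at ωB97M-V/def2-TZVP//B3LYP-D3(BJ)/def2-SVP in the gas phase goes with the more positive charge on C8 at the transition state.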